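The question: which bonds must be made and broken in `CC(=O)[CH:5]=[N+:4]=[N-:2].CS(=O)(=O)[C:6]#[N:8]>>CC(=O)[C@H:5]1[N:4]=[N:2][N:8]=[C:6]1S(C)(=O)=O`, and between which labelled atoms?

The step drawn here, read from left to right, is a 1,3-dipolar cycloaddition of a diazo compound to a nitrile.

C5-C6 and N2-N8 are the two bonds to be made, and both are new on the product side. C5-N4 drops to a single bond, and C6-N8, a triple bond on the left, is a double bond on the right. No atom leaves its partner. On the left stands a diazo ketone: C5 carries one hydrogen and an acetyl group and is double-bonded to N4, which bears a formal plus charge; N4 is double-bonded to the terminal N2, which bears a formal minus charge. The second molecule is a nitrile whose carbon, C6, carries a methylsulfonyl group and whose nitrogen, N8, is terminal. On the right stands one molecule with no formal charges, a five-membered ring that runs C5, N4, N2, N8, C6 and holds three adjacent nitrogens. N2 is now the middle atom of that nitrogen chain. C5 has four different neighbours, the hydrogen, the acetyl carbon, N4 and C6, and the product is drawn with one definite configuration there. C6 bears the methylsulfonyl group on the ring.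

Both levels are run on one set of geometries, from B3LYP-D3(BJ)/def2-SVP; each reaction energy is taken between the separate, relaxed molecules of the two sides; electronic energies in the gas phase are used throughout.

At B3LYP-D3(BJ)/def2-SVP this step's reaction energy is -14.4 kcal/mol; at B3LYP-D3(BJ)/def2-TZVP it is -7.5 kcal/mol, a shift of +6.9 kcal/mol.

Within the class, over 63 counted steps, the median shift is +4.6 kcal/mol and eight of ten fall between +3.6 kcal/mol and +6.5 kcal/mol; among those counted, this step lies over that span.

Given a further step of the class, its reaction energy at B3LYP-D3(BJ)/def2-SVP plus 4.6 kcal/mol stands for the one at B3LYP-D3(BJ)/def2-TZVP; 1.9 kcal/mol is the margin (how far that span reaches from its median); that margin is on the change of level alone.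

Worked on this step, -14.4 kcal/mol plus 4.6 kcal/mol makes -9.8 kcal/mol, against -7.5 kcal/mol at B3LYP-D3(BJ)/def2-TZVP, a gap of 2.3 kcal/mol, outside the margin.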